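`CC(C)/[CH:3]=[S+:9]/[O-:1].C[C:6](C)=[CH:7]OC(F)(F)F`

In this case the substituents can be read directly from the two partners. In the sulfur-bearing partner, C3 carries one hydrogen and an isopropyl group and is doubly bonded to S9; S9 bears a formal positive charge and is singly bonded to O1, which bears a formal negative charge. The other partner is an alkene: C6 carries two methyl groups, while C7 carries one hydrogen and a trifluoromethoxy group, so the two ends of its double bond are differently substituted. The trifluoromethoxy group is joined to C7 through its own oxygen, an atom distinct from O1. The reaction as drawn is `CC(C)/[CH:3]=[S+:9]/[O-:1].C[C:6](C)=[CH:7]OC(F)(F)F>>CC(C)[C@H:3]1[S:9][O:1][C:6](C)(C)[C@@H:7]1OC(F)(F)F`.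

Setting the product against the partners gives the changes in connectivity. C3-C7 forms and O1-C6 forms, while C3-S9 drops to a single bond and C7-C6 drops to a single bond. The product is a five-membered ring made up of C3, S9, O1, C6 and C7, and it is drawn with no formal charges. In that ring, S9 has two neighbours, C3 and O1, and O1 has two, S9 and C6. The isopropyl group remains on C3 and the trifluoromethoxy group remains on C7, each of these carbons keeping its hydrogen. C6 carries no hydrogen: its four neighbours are O1, C7 and the two methyl carbons. The product as drawn specifies the configuration at C3 and at C7.

All of these changes belong to one saddle point, exo in shape, at which the reacting atoms form a ring of five atoms. How high does that saddle point lie?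

No structure was relaxed in a solvent: each number there rests on single points at the gas-phase geometries and is set against the gas phase; energies are electronic, at B3LYP-D3(BJ)/def2-SVP, the barrier counted from the complex of the two partners; 0.5 kcal/mol or less counts as about the same. For this exo transition state the calculation gives a barrier of 17.3 kcal/mol in the gas phase. The conductor-like model lowers the barrier by 0.2 kcal/mol in acetonitrile and lowers it by 0.1 kcal/mol in toluene: both count as about the same as in the gas phase. SMD lowers the barrier by 0.6 kcal/mol in acetonitrile and lowers it by 0.3 kcal/mol in toluene: the second counts as about the same as in the gas phase. The conductor-like model and SMD lie within 0.5 kcal/mol of each other in the barrier, for each solvent. Charges are IAO charges. The labelled atoms are C3, S9 and O1 of the sulfur-bearing partner and C6 and C7 of the alkene: C3-C7 and O1-C6 form at them, C3-S9 and C7-C6 drop to single bonds, and S9-O1, drawn single on both sides, changes in computed bond order. Signs aside, the labelled atoms bear 0.29 e less charge at the transition state than at the reactant end of the path. Take 100 steps computed alike whose labelled atoms bear over 0.10 e less charge, signs aside, at the transition state: acetonitrile in the conductor-like model lowers the barrier in 31 of them, leaves it about the same in 35 and raises it in 34; this step is among the 35 with about the same barrier; in SMD acetonitrile lowers this step's barrier.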